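Notes to self on one ring closure. The forecaster could see this much: `COc1ccc(-c2nc(C(N)=O)c(C[N:3](CCC[CH2:5][Br:1])C3CCCC3)o2)c2ccc(C(F)(F)F)nc12>>COc1ccc(-c2nc(C(N)=O)c(C[N+:3]3(C4CCCC4)CCC[CH2:5]3)o2)c2ccc(C(F)(F)F)nc12.[Br-:1]`. N3-C5 forms and C5-Br1 breaks. It could see no number of the calculation, neither an energy nor a length.

Reading the drawing: the reactant has a neutral amine nitrogen carrying three groups, a cyclopentyl ring, a methylene on the oxazole ring, and a chain of four carbons with bromine at its far end. The product holds a five-membered ring with a positively charged nitrogen, next to a bromide anion. The step is a displacement of bromide by an amine of the same chain, which closes a ring.

The forecaster reasoned that two neutral centres would become a cation and an anion. It argued that nothing would stabilise that growing separation of charge in the gas phase, which should push the barrier up. The tether should pull the other way by holding the lone pair of N3 close to C5. The forecaster thought that bromide would leave well from the primary carbon C5. It reasoned that the heteroaryl methyl group would slightly reduce the nucleophilicity of N3, and that this should raise the barrier a little. Freezing the chain rotors should cost some free energy too, though less than bringing two molecules together would. For the geometry, the forecaster expected C5-Br1 to be stretched clearly beyond its normal value. It expected the forming N3-C5 to be longer than the final bond.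

Now the calculation. The origin of coordinates and energies is OrbMol v2, a neural network potential. For everything below, the zero is the reactant-side minimum, in gas-phase free energy (298 K and 1 atm, low modes treated after Grimme).

The step comes with a -0.1 kcal/mol reaction energy from start to end of the path, the products staying together as an ion pair. Its climb comes out as a 25.1 kcal/mol barrier. The blind forecast of 24.0 kcal/mol for the barrier ended up 1.1 kcal/mol too low. The path began from one initial conformer.

Next, the two changing bonds in the picture of the saddle point. Bond orders are Wiberg's, by GFN2-xTB. The transition state carries a bond order of 0.32 for N3-C5 at the transition state and a bond order of 0.56 for C5-Br1.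

On the breaking bond, the reactant shows C5-Br1 measuring 1.95 Å at the reactant end and the saddle point shows C5-Br1 at 2.50 Å at the saddle. The forecast of 2.55 Å for C5-Br1 came out 0.05 Å too long.

The new bond appears in the product as N3-C5 at 1.54 Å at the path's product end, and the saddle point has N3-C5 at 2.06 Å in the transition state. The guess of 2.05 Å for N3-C5 came out 0.01 Å too short. The potential was trained to match ωB97M-V with def2-TZVPD.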